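In `CC[N+:7](=[CH2:2])[O-:4]` the nitrogen N7 carries an ethyl group and is bonded to two further atoms: doubly to the methylene carbon C2 and singly to the oxygen O4. N7 bears the formal positive charge and O4 the formal negative charge. In `FC(F)(F)[C:8]#[CH:9]` a triple bond joins C8, which carries the trifluoromethyl group, to C9, which carries a hydrogen. The two alkyne carbons therefore differ, and C2 and O4 can meet them in two ways. Either way, two new bonds form and a five-membered ring closes, with N7 and O4 still bonded to each other.

On the substituted carbon at carbon path, written `CC[N+:7](=[CH2:2])[O-:4].FC(F)(F)[C:8]#[CH:9]>>CC[N:7]1[CH2:2][C:8](C(F)(F)F)=[CH:9][O:4]1`, C2-C8 and O4-C9 form. The trifluoromethyl group ends up on the ring carbon bonded to C2, in `CCN1CC(C(F)(F)F)=CO1`. On the substituted carbon at oxygen path, written `CC[N+:7](=[CH2:2])[O-:4].FC(F)(F)[C:8]#[CH:9]>>CC[N:7]1[CH2:2][CH:9]=[C:8](C(F)(F)F)[O:4]1`, C2-C9 and O4-C8 form. There the trifluoromethyl group ends up on the ring carbon bonded to O4, in `CC[N:7]1[CH2:2][CH:9]=[C:8](C(F)(F)F)[O:4]1`. On both paths C2-N7 drops to a single bond, and the drawn triple bond C8-C9 becomes a double bond. The two paths thus share their starting structures and differ in which alkyne carbon goes to which end.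

Three questions are open. How far have the new bonds come at each transition state? How high does each transition state stand, and what separates the two? How do the two ring products compare in energy?

At either saddle point the reacting atoms form a ring of five atoms. The bond orders are of Wiberg's kind, in the IAO basis, at B3LYP-D3(BJ)/def2-SVP. The saddle point that joins C2 to C8 shows lengths of 2.22 Å for C2-C8 and 2.07 Å for O4-C9 at the transition state of the substituted carbon at carbon path. On average the two forming bonds stand at 29% of their change in bond order. The saddle point that joins C2 to C9 shows lengths of 2.21 Å for C2-C9 and 2.10 Å for O4-C8 at the transition state of the substituted carbon at oxygen path. On average the two forming bonds stand at 30% of their change in bond order.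

The energies of these two structures come next, and both paths share one starting point, the pair of reactants drawn above. Barriers are counted from the separated molecules; unless something else is named they are given in electronic energy, in the gas phase, at ωB97M-V/def2-TZVP//B3LYP-D3(BJ)/def2-SVP. From the substituted carbon at carbon path to the substituted carbon at oxygen path the barrier in electronic energy above the separated molecules at ωB97M-V/def2-TZVP//B3LYP-D3(BJ)/def2-SVP in the gas phase goes up by 2.0 kcal/mol, from 6.6 kcal/mol to 8.6 kcal/mol. The substituted carbon at carbon path is favoured over the substituted carbon at oxygen path, of the paths computed.

What sets the two transition states apart? One place to look is their position along the path, and here the transition state is early in both paths. A second place to look is the progress of the forming bonds, set side by side: the mean share of their change in bond order that the two forming bonds have made at the transition state of the substituted carbon at carbon path, 29%, and that at the transition state of the substituted carbon at oxygen path, 30%, are about the same. A third is the balance between the two new bonds at each saddle point, and the synchronicity at the transition state of the substituted carbon at carbon path, 0.98, is larger than that at the transition state of the substituted carbon at oxygen path, 0.91. For the individual bonds, C2-C8 and O4-C9 are about equally far along at the transition state of the substituted carbon at carbon path.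

The two products are isomers, with the same ring atoms and the trifluoromethyl group on a different ring carbon. Their energies can be set beside each other: the reaction energy in electronic energy between the separate, relaxed molecules of the two sides at ωB97M-V/def2-TZVP//B3LYP-D3(BJ)/def2-SVP in the gas phase on the substituted carbon at oxygen path, -54.2 kcal/mol, is higher than that on the substituted carbon at carbon path, -57.9 kcal/mol.

The method used for the geometries provides a second pair of barriers for the same two saddle points. The barrier in electronic energy above the separated molecules at B3LYP-D3(BJ)/def2-SVP in the gas phase on the substituted carbon at carbon path, 1.3 kcal/mol, is lower than that on the substituted carbon at oxygen path, 3.3 kcal/mol.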